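`N#C[C:5]1=[C:6](c2ccoc2)[C@@H:3]2O[C@H:1]1[CH:8]=[CH:7]2`

What sits on the reacting atoms before anything moves? The cyano group stands on C5 and a furan ring on C6, and these two carbons share a double bond. C5 is joined to the bridgehead C1, and C6 to the bridgehead C3. One oxygen bridges C1 and C3, and the doubly bonded pair C7 and C8 forms the other bridge between them. The reaction as drawn is `N#C[C:5]1=[C:6](c2ccoc2)[C@@H:3]2O[C@H:1]1[CH:8]=[CH:7]2>>N#C[c:5]1[c:6](-c2ccoc2)[cH:3]o[cH:1]1.[CH:7]#[CH:8]`.

The step drawn here, read from left to right, is a retro-Diels-Alder loss of an alkyne from a 7-oxanorbornadiene to a furan.

What has to be lost? C3-C7 breaks and C1-C8 breaks, and the pair C7 and C8 leaves as the alkyne. The ring of C1, C5, C6, C3 and the oxygen stays behind as the new furan.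

From the structures alone, one would expect the barrier to come mainly from stretching two single bonds at once, before the new ring pays anything back. The forecaster reasoned that substituents off the breaking bonds would shift the barrier only slightly. The forecaster judged that moderate heating would be enough for this loss of the alkyne. The forecaster thought that the new furan ring would outweigh the cost of making the alkyne, and it expected the step to end below the reactant. It reasoned that the alkyne would be a poor sink and would keep that gain moderate.

How high is the barrier, and in what kind of energy? Energies are given in electronic energy at ωB97M-V/def2-TZVP//B3LYP-D3(BJ)/def2-SVP in the gas phase, unless something else is named, and a barrier is counted from the reactant at its lowest located minimum. The calculation arrives at a barrier of 44.2 kcal/mol in electronic energy above the reactant at its lowest located minimum at ωB97M-V/def2-TZVP//B3LYP-D3(BJ)/def2-SVP in the gas phase. The blind forecast of 27.0 kcal/mol for the barrier in electronic energy above the reactant at its lowest located minimum at ωB97M-V/def2-TZVP//B3LYP-D3(BJ)/def2-SVP in the gas phase lies 17.2 kcal/mol under the calculated value.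

What do the vibrations of the molecule change? Zero-point energy comes first, with a barrier of 40.8 kcal/mol in electronic energy with zero-point energy above the reactant at its lowest located minimum at ωB97M-V/def2-TZVP//B3LYP-D3(BJ)/def2-SVP in the gas phase. Enthalpy comes next, as a barrier of 41.4 kcal/mol in enthalpy above the reactant at its lowest located minimum at ωB97M-V/def2-TZVP//B3LYP-D3(BJ)/def2-SVP in the gas phase. The harmonic treatment of free energy answers with a barrier of 40.0 kcal/mol in free energy (harmonic, 1 atm) above the reactant at its lowest located minimum at ωB97M-V/def2-TZVP//B3LYP-D3(BJ)/def2-SVP in the gas phase. The treatment of low modes brings a barrier of 40.2 kcal/mol in free energy (low modes after Grimme, 1 atm) above the reactant at its lowest located minimum at ωB97M-V/def2-TZVP//B3LYP-D3(BJ)/def2-SVP in the gas phase.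

One choice still has to be named. The standard state of a free energy says what each species is referred to, and for dissolved species that is a fixed concentration in place of a fixed gas pressure. On that footing the harmonic treatment stands at a barrier of 40.0 kcal/mol in free energy (harmonic, 1 M) above the reactant at its lowest located minimum at ωB97M-V/def2-TZVP//B3LYP-D3(BJ)/def2-SVP in the gas phase. The low-mode treatment stands at a barrier of 40.2 kcal/mol in free energy (low modes after Grimme, 1 M) above the reactant at its lowest located minimum at ωB97M-V/def2-TZVP//B3LYP-D3(BJ)/def2-SVP in the gas phase.

What do other levels make of the same geometries? The barrier in electronic energy above the reactant at its lowest located minimum in the gas phase, always with the saddle point and the minima on both sides as optimised at B3LYP-D3(BJ)/def2-SVP, comes to 40.3 kcal/mol at B3LYP-D3(BJ)/def2-SVP, 43.9 kcal/mol at M06-2X/6-31G(d), 45.9 kcal/mol at PBE0-D3(BJ)/def2-SVP and 44.2 kcal/mol at ωB97M-V/def2-TZVP. Taking the geometry's own level as the reference, going from B3LYP-D3(BJ)/def2-SVP to M06-2X/6-31G(d)//B3LYP-D3(BJ)/def2-SVP, in electronic energy in the gas phase, raises the barrier, counted from the reactant at its lowest located minimum, by 3.6 kcal/mol. In the same comparison, going from B3LYP-D3(BJ)/def2-SVP to PBE0-D3(BJ)/def2-SVP//B3LYP-D3(BJ)/def2-SVP, in electronic energy in the gas phase, raises the barrier, counted from the reactant at its lowest located minimum, by 5.6 kcal/mol.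

Where does the step lead? The path shows a 16.6 kcal/mol reaction energy in electronic energy between the minima at the two ends of the path at ωB97M-V/def2-TZVP//B3LYP-D3(BJ)/def2-SVP in the gas phase. The geometry's own level gives a 15.5 kcal/mol reaction energy in electronic energy between the minima at the two ends of the path at B3LYP-D3(BJ)/def2-SVP in the gas phase. The separated molecules give a 20.3 kcal/mol reaction energy in electronic energy between the separate, relaxed molecules of the two sides at ωB97M-V/def2-TZVP//B3LYP-D3(BJ)/def2-SVP in the gas phase. The blind forecast of -10.0 kcal/mol for the reaction energy in electronic energy between the separate, relaxed molecules of the two sides at ωB97M-V/def2-TZVP//B3LYP-D3(BJ)/def2-SVP in the gas phase lies 30.3 kcal/mol under the calculated value.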